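In `CC/[CH:1]=[N+:5](/C)[O-:8]`, C1 carries an ethyl group and one hydrogen and is double-bonded to N5. N5 carries a methyl group and O8, with a formal positive charge on N5 and a formal negative charge on O8. In `CNC(=O)[CH:2]=[CH2:9]`, C2 carries the methylcarbamoyl group and is double-bonded to C9, a methylene end with two hydrogens. The reaction as drawn is `CC/[CH:1]=[N+:5](/C)[O-:8].CNC(=O)[CH:2]=[CH2:9]>>CC[C@@H:1]1[N:5](C)[O:8][CH2:9][C@@H:2]1C(=O)NC`. The step drawn here, read from left to right, is a 1,3-dipolar cycloaddition of a nitrone to an alkene.

The labels fix which atoms meet: C1 joins C2, and O8 joins C9. Two bonds must form, C1-C2 and O8-C9. C1-N5 drops to a single bond, and C2-C9 drops to a single bond. The formal charges on N5 and O8 are absent from the drawn product. The product `CC[C@H:1]1[C@@H:2](C(=O)NC)[CH2:9][O:8][N:5]1C` holds a five-membered ring with nitrogen and oxygen as neighbours. Read around that ring, the atoms run C1, N5, O8, C9, C2. C1 keeps its ethyl group and C2 keeps its methylcarbamoyl group, which places these two groups on neighbouring ring atoms. N5 keeps its methyl group. The transition state treated here is exo, with the amide carbonyl group s-trans to the C2-C9 double bond, and its reacting atoms form a ring of five atoms.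

Unless something else is named, an energy here is an electronic energy at B3LYP-D3(BJ)/def2-SVP in the gas phase and a barrier is counted from the complex of the two partners. Bond orders are Wiberg bond orders in the IAO basis. The pairs of atoms to watch are C1 with C2 and O8 with C9. In the calculation, 2% of the way along the stretch of the path in which the bonds change, the electronic energy at B3LYP-D3(BJ)/def2-SVP in the gas phase lies 4.1 kcal/mol above the complex of the two partners; C1-C2 measures 2.81 Å (bond order 0.05), O8-C9 measures 2.54 Å (0.08).

Where does the transition state lie? The transition state comes at 53% of the stretch of the path in which the bonds change. How high does the path climb to reach it? The calculation gives a 14.8 kcal/mol barrier above the complex of the two partners, in electronic energy at B3LYP-D3(BJ)/def2-SVP in the gas phase. Beside it stands an 18.0 kcal/mol barrier above the complex of the two partners, in electronic energy at ωB97M-V/def2-TZVP//B3LYP-D3(BJ)/def2-SVP in the gas phase. How far have the bond changes come at that point? Judged by how far the bond changes have come at the transition state, 41% on average (under 40% early, over 60% late), the transition state is central; the per cent of the stretch says where it lies on the way, which is another measure. Do O8-C9 and C1-C2 change together or one after the other? Along the path O8-C9 and C1-C2 change together. Along the path the bonds change in one stage.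

The bonds to read once again are C1-C2 and O8-C9. On the computed path, 96% of the way along the stretch of the path in which the bonds change, the electronic energy at B3LYP-D3(BJ)/def2-SVP in the gas phase lies 11.2 kcal/mol below the complex of the two partners; C1-C2 measures 1.69 Å (bond order 0.88), O8-C9 measures 1.53 Å (0.90). The path goes on beyond the point at 96% of that stretch: the energy there is still 10.9 kcal/mol above the minimum at the product end of the path. The step as a whole has a reaction energy that comes to -22.1 kcal/mol between the minima at the two ends of the path, in electronic energy at B3LYP-D3(BJ)/def2-SVP in the gas phase.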